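`[N-:2]=[N+:3]=[O:7].COC(OC)[C:8](C)=[CH2:9]>>COC(OC)[C@:8]1(C)[O:7][N:3]=[N:2][CH2:9]1`

`[N-:2]=[N+:3]=[O:7].CC(C)(C)O[C:8](C)=[CH2:9]>>CC(C)(C)O[C@:8]1(C)[O:7][N:3]=[N:2][CH2:9]1`

One class holds both reactions shown: taken from left to right as drawn, either one is a 1,3-dipolar cycloaddition of nitrous oxide to an alkene.

Both the dimethoxymethyl member and the tert-butoxy member start from nitrous oxide, the three-atom chain N2, N3, O7, and in both that molecule stands beside an alkene whose double bond joins C8 to C9. C9 is a methylene end; C8 carries a methyl group and one further group. On the right-hand side of each reaction stands a single molecule, a five-membered ring running O7, N3, N2, C9, C8. That side has two bonds the left-hand side lacks: O7-C8 forms, and N2-C9 forms. C8-C9 drops to a single bond, and O7-N3 drops to a single bond. The formal charges drawn on N2 and N3 are gone from the ring.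

The one group that changes is the further group on C8. In the dimethoxymethyl member it is a dimethoxymethyl group, bound through a carbon; in the tert-butoxy member it is a tert-butoxy group, bound through an oxygen. On the left-hand side this group sits directly on C8, an alkene carbon. On the right-hand side it sits directly on C8 again, now a ring carbon bonded to O7.

Two reaction energies within 1.0 kcal/mol of each other are too close to call; otherwise the more negative one is named as the lower; only the level changes; the reaction energies stay electronic and in the gas phase; reactants and products keep the structures optimised at B3LYP-D3(BJ)/def2-SVP, at whichever level their energy is computed; a reaction energy is, for both members, the difference between the separate, relaxed molecules of the two sides, left-hand side subtracted from right-hand side.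

Taken at B3LYP/def2-SVP, the reaction energy is -7.1 kcal/mol in the dimethoxymethyl member's case and -5.1 kcal/mol in the tert-butoxy member's, so that the dimethoxymethyl member lies 2.0 kcal/mol lower.

The dimethoxymethyl member has a reaction energy of -11.5 kcal/mol at B3LYP-D3(BJ)/def2-SVP, the tert-butoxy member one of -10.0 kcal/mol: a difference of 1.5 kcal/mol, and the dimethoxymethyl member lies lower.

The difference, the tert-butoxy member's reaction energy less the dimethoxymethyl member's, is what a formal exchange would cost or give: the tert-butoxy member's reaction forwards together with the dimethoxymethyl member's backwards.

On going from B3LYP/def2-SVP to B3LYP-D3(BJ)/def2-SVP the reaction energy of the dimethoxymethyl member shifts by -4.4 kcal/mol, the one of the tert-butoxy member by -4.9 kcal/mol; the difference between the two changes by 0.5 kcal/mol, from +2.0 kcal/mol to +1.5 kcal/mol.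

For 107 pairs from 124 reactions of the class, by size, reaction energies shift by 5.0 kcal/mol in the median and differences change by 0.5 kcal/mol; eight in ten differences change by no more than 0.8 kcal/mol; a lower member can be named at B3LYP/def2-SVP in 79 pairs: at B3LYP-D3(BJ)/def2-SVP the same member is lower in 71, the other in none, and the call is too close in 8; that count includes this pair.

On a further pair from this class, no correction is applied: the difference at B3LYP/def2-SVP is taken over at B3LYP-D3(BJ)/def2-SVP, and eight times out of ten that misses by 0.8 kcal/mol or less; the ranking is kept in 71 of 79 ranked pairs; the 0.5 kcal/mol of a difference compares with 5.0 kcal/mol for a reaction energy on its own: at least double; the accuracy of either level is not what these counts test.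

Carried over unchanged, this pair's difference would be off by 0.5 kcal/mol, within the 0.8 kcal/mol allowed; and the dimethoxymethyl member keeps the lower reaction energy from B3LYP/def2-SVP to B3LYP-D3(BJ)/def2-SVP.

How often such an estimate holds was counted on some computed cases of the class; for further cases it may hold less often.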